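Where between reactant and product does this molecule cross its saddle point? We put the step on the board: `C[Si](C)(C)/[C:6]([CH:7]=[CH2:3])=[CH:9]/[C:1](C)=[C:4]=O>>C[Si](C)(C)[C:6]1=[CH:7][CH2:3][C:4](=O)[C:1](C)=[CH:9]1`. As drawn, from left to right, this step is a six-electron ring closure of a dienylketene to a cyclohexa-2,4-dienone.

Let us read the left side slowly. An open chain runs from C3 through C7, C6, C9 and C1 to C4. C3 is the methylene end of the vinyl group. C4 is the ketene carbon, double-bonded to C1 and to oxygen. The trimethylsilyl group stands on C6, a methyl group stands on C1, and C7 and C9 each carry one hydrogen.

One new bond forms, C4-C3. The drawn product holds a six-membered ring. Around that ring the drawing also moves the double bonds: C7-C3 drops to a single bond, C6-C7 rises to a double bond, C9-C6 drops to a single bond, C1-C9 rises to a double bond, and C4-C1 drops to a single bond.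

We want numbers on these bonds. By bond order is meant the Wiberg bond order in the IAO basis, by charge the IAO charge, at B3LYP-D3(BJ)/def2-SVP. How close are C3 and C4 at the saddle point, and how much bond lies between them? The optimised structure has a C4-C3 distance of 2.23 Å at the transition state, and the finished bond stands at a C4-C3 distance of 1.52 Å at the product end of the path. The two atoms share a C4-C3 bond order of 0.27 at the transition state. C4-C3 stands at 26% of its change in bond order.

What about the bonds of the chain at that same point? The three drawn double bonds show a C7-C3 bond order of 1.63, a C9-C6 bond order of 1.55 and a C4-C1 bond order of 1.44. The two drawn single bonds of the chain show a C6-C7 bond order of 1.22 and a C1-C9 bond order of 1.25. This is an early transition state.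

What happens to the charge on the two atoms that meet? C4 carries a charge of 0.43 e on C4 at the reactant end of the path and a charge of 0.39 e on C4 at the transition state. C3 carries a charge of -0.29 e on C3 at the reactant end of the path and a charge of -0.32 e on C3 at the transition state.

Is there anything on the way between the two ends? The path has a single stage. How high is the climb, then? The level is ωB97X-D/def2-SVP//B3LYP-D3(BJ)/def2-SVP in the gas phase and the energies are given in free energy (harmonic, 1 atm), unless something else is named; a barrier is counted from the minimum at the reactant end of the path. The calculation gives a barrier of 10.0 kcal/mol in free energy (harmonic, 1 atm) above the minimum at the reactant end of the path at ωB97X-D/def2-SVP//B3LYP-D3(BJ)/def2-SVP in the gas phase. And where does the step end? The ring closes with a reaction energy in free energy (harmonic, 1 atm) between the minima at the two ends of the path at ωB97X-D/def2-SVP//B3LYP-D3(BJ)/def2-SVP in the gas phase that comes to -33.2 kcal/mol.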